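`c1c[c:3]([C:6](=[O:5])[NH:1][c:2]2[cH:7]c(Br)cc3CCN(c32)S(c2ccc(cc2)OC)(=O)=O)[cH:4]cn1`

A benzene ring carrying a methoxy group is joined through a sulfonyl group to the nitrogen of a five-membered ring, and that ring is fused along one edge to a second benzene ring, the pair forming an indoline. This fused benzene ring bears a bromine atom and, at C2, the amide nitrogen N1, and the carbonyl carbon C6 on N1 leads through C3 to a pyridine ring, whose ring nitrogen stands opposite C3. The whole molecule is `c1c[c:3]([C:6](=[O:5])[NH:1][c:2]2[cH:7]c(Br)cc3CCN(c32)S(c2ccc(cc2)OC)(=O)=O)[cH:4]cn1`.

The step is a turn around the bond from carbon to nitrogen in an N-aryl amide. The moving part is C6-N1, and each end of it holds its own pair of groups. C6 holds O5 and the pyridine ring through C3, while N1 holds H1 and the aryl carbon C2. C2 sits beside the fusion carbon that bears the sulfonyl nitrogen, which puts the sulfonamide group on one flank of the amide, and C7 on the other flank carries only hydrogen. C4 is the pyridine carbon beside C3.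

The source of the energies and structures is OrbMol v2 (a neural network potential). The drawing gives connections alone, and it leaves several matters open. Which group faces O5 at each end of the turn? How far do O5 and H1 travel about the axis, and by which route? Does C6-N1 stretch on the way over, and does N1 keep its three bonds in one plane? Does C6-C3 change with it? Do the pyridine ring and the fused aryl ring stay still while the amide turns, or do they turn too?

OrbMol v2 imitates ωB97M-V/def2-TZVPD. The answers begin with the ends of the turn. C2 and H1 trade places: C2 is on the side of O5 in the form it leaves, H1 in the form it reaches. The torsion O5-C6-N1-H1 is about 155° in the form it leaves, 62° at the saddle and about 10° in the form it reaches. The torsion angle O5-C6-N1-C2 runs from about 10° in the form it leaves to -65° in the transition state and to about -165° in the form it reaches. At the transition state C2 and H1 straddle the carbonyl plane and lean toward O5.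

The axis itself comes next. C6-N1 stands at 1.44 Å at the saddle point, against 1.38 Å in the form it leaves and 1.37 Å in the form it reaches. The angle sum at N1 is 350° in the form it leaves, about 335° in the transition structure and 360° in the form it reaches. The carbonyl side comes after it. At the transition state C6-C3 reads 1.49 Å; it is 1.50 Å in the form it leaves and 1.50 Å in the form it reaches. Then the rings on either side. The group joined through C6-C3 turns as well. The departure from flat about C6-C3 reads about 0° in the transition state, against about 25° in the form it leaves and about 35° in the form it reaches. A turn about C2-N1 comes with the motion. The departure from flat about C2-N1 goes from about 55° through about 35° in the transition structure to about 35°.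

Last come the energies. The scale is gas-phase electronic energy, from the starting minimum. The path crosses a saddle point 12.4 kcal/mol above the start. The barrier comes from one starting conformer. The end lies 2.4 kcal/mol above the start, which leaves 10.0 kcal/mol for the reverse step. Just one of the two paths over the top was computed.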